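Start with the drawing: `C[N:9]=[N+:1]=[N-:7].COc1cccc([C:4]#[CH:5])c1>>COc1cccc(-[c:4]2[n:7][n:1][n:9](C)[cH:5]2)c1`. A methyl group sits on N9 of the azide, and N7 is the bare end of the chain. The central nitrogen N1 carries the formal positive charge and N7 the formal negative one. On the alkyne, C4 carries the aryl ring, with its methoxy group in the meta position, and C5 carries only a hydrogen. N9-C5 and N7-C4 are the new bonds. The product has a new ring of five atoms, with the methyl group and the aryl ring both attached to it.

The step drawn here, read from left to right, is a 1,3-dipolar cycloaddition of an azide to an alkyne.

The forecaster judged the azide to be an unactivated partner and the aryl alkyne to be only weakly activated. It expected the meta methoxy group to have little influence on C4. The forecaster expected the aryl group to ease the climb only slightly. It reasoned that the linear azide would have to bend considerably, and that this distortion would keep the barrier up. The forecaster also expected a strongly exothermic reaction, since pi bonds would be traded for sigma bonds in an aromatic five-membered ring.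

The setting, unless another is named: electronic energy, ωB97M-V/def2-TZVP//B3LYP-D3(BJ)/def2-SVP, the gas phase, with a barrier measured from the separated molecules.

The calculation finds a barrier of 20.5 kcal/mol above the separated molecules, in electronic energy at ωB97M-V/def2-TZVP//B3LYP-D3(BJ)/def2-SVP in the gas phase. As for the climb, the blind forecast of 24.0 kcal/mol for the barrier in electronic energy above the separated molecules at ωB97M-V/def2-TZVP//B3LYP-D3(BJ)/def2-SVP in the gas phase was 3.5 kcal/mol too high.

A chemist planning a reaction will want to see the other kinds of energy too. The zero-point correction brings a barrier of 21.2 kcal/mol above the separated molecules, in electronic energy with zero-point energy at ωB97M-V/def2-TZVP//B3LYP-D3(BJ)/def2-SVP in the gas phase. Enthalpy comes next, with a barrier of 20.8 kcal/mol above the separated molecules, in enthalpy at ωB97M-V/def2-TZVP//B3LYP-D3(BJ)/def2-SVP in the gas phase. Free energy then gives a barrier of 32.8 kcal/mol above the separated molecules, in free energy (harmonic, 1 atm) at ωB97M-V/def2-TZVP//B3LYP-D3(BJ)/def2-SVP in the gas phase.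

The treatment after Grimme gives each vibration an entropy between that of a harmonic oscillator and that of a free rotor, closer to the rotor the softer the vibration, while zero-point energy and enthalpy stay harmonic. That treatment gives a barrier of 33.9 kcal/mol above the separated molecules, in free energy (low modes after Grimme, 1 atm) at ωB97M-V/def2-TZVP//B3LYP-D3(BJ)/def2-SVP in the gas phase.

Changing the standard state brings a barrier of 30.9 kcal/mol above the separated molecules, in free energy (harmonic, 1 M) at ωB97M-V/def2-TZVP//B3LYP-D3(BJ)/def2-SVP in the gas phase. The same change, applied to the low modes after Grimme, brings a barrier of 32.0 kcal/mol above the separated molecules, in free energy (low modes after Grimme, 1 M) at ωB97M-V/def2-TZVP//B3LYP-D3(BJ)/def2-SVP in the gas phase.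

Now to where the step leads. The step comes with a -69.4 kcal/mol reaction energy between the minima at the two ends of the path, in electronic energy at B3LYP-D3(BJ)/def2-SVP in the gas phase. The same path carries a -71.4 kcal/mol reaction energy between the minima at the two ends of the path, in electronic energy at ωB97M-V/def2-TZVP//B3LYP-D3(BJ)/def2-SVP in the gas phase. The two sides show a -76.5 kcal/mol reaction energy between the separate, relaxed molecules of the two sides, in electronic energy at ωB97M-V/def2-TZVP//B3LYP-D3(BJ)/def2-SVP in the gas phase. The blind forecast of -62.0 kcal/mol for the reaction energy in electronic energy between the separate, relaxed molecules of the two sides at ωB97M-V/def2-TZVP//B3LYP-D3(BJ)/def2-SVP in the gas phase was 14.5 kcal/mol too high.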